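Notes to self on the azide and chloroalkyne fork. Start with the drawing. The azide `Clc1ccc([N:2]=[N+:7]=[N-:5])cc1` has the chlorophenyl ring on N2, N7 in the middle of the chain and N5 bare at the terminus. The alkyne `Cl[C:8]#[CH:1]` has chlorine on C8 and hydrogen on C1. Each partner therefore has a substituted end and an unsubstituted end, and the paths take their names from how those ends pair up.

There are two ways of joining them. The substituted carbon at substituted nitrogen path is `Clc1ccc([N:2]=[N+:7]=[N-:5])cc1.Cl[C:8]#[CH:1]>>Clc1ccc(-[n:2]2[n:7][n:5][cH:1][c:8]2Cl)cc1`: N2-C8 forms and N5-C1 forms, giving `Clc1ccc(-[n:2]2[n:7][n:5][cH:1][c:8]2Cl)cc1`, with chlorine on the ring carbon beside N2. The substituted carbon at terminal nitrogen path is `Clc1ccc([N:2]=[N+:7]=[N-:5])cc1.Cl[C:8]#[CH:1]>>Clc1ccc(-[n:2]2[n:7][n:5][c:8](Cl)[cH:1]2)cc1`: N2-C1 forms and N5-C8 forms, giving `Clc1ccc(-[n:2]2[cH:1][c:8](Cl)[n:5][n:7]2)cc1`, with hydrogen on the ring carbon beside N2 and chlorine on the ring carbon beside N5. Both products have a five-membered ring with N7 between N2 and N5. They differ in where the chlorine sits on that ring.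

What would one expect from these structures alone? The forecaster reasoned that N2 would be the nucleophilic end of the azide. It thought that N5 would be the electrophilic end. The forecaster argued that chlorine would donate lone-pair density into the alkyne. That donation should raise the coefficient on C1 in the occupied orbital, and the forecaster mistakenly took this to leave C8 as the better site for N5, when it would make C1 the better site for that electrophilic end. Following from that mistake, the pairing of N2 with C1 and N5 with C8 was thought to suit both ends. On the other path the chlorine would have to pass close to the ortho hydrogens of the aryl ring, and it would end up beside that ring. The forecaster expected that the substituted carbon at terminal nitrogen path would have the lower barrier, and it guessed a definite size for the gap.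

Now the barriers. The level is ωB97M-V/def2-TZVP//B3LYP-D3(BJ)/def2-SVP in the gas phase, the energies are given in electronic energy and a barrier is counted from the separated molecules, unless something else is named. The blind forecast that the substituted carbon at terminal nitrogen path would have the lower barrier does not hold: the barrier in electronic energy above the separated molecules at ωB97M-V/def2-TZVP//B3LYP-D3(BJ)/def2-SVP in the gas phase on the substituted carbon at terminal nitrogen path, 21.4 kcal/mol, is higher than that on the substituted carbon at substituted nitrogen path, 20.2 kcal/mol. As for the size of the gap, the blind forecast of 1.5 kcal/mol for the gap by which the substituted carbon at terminal nitrogen path would lie below the other, both barriers taken in electronic energy above the separated molecules at ωB97M-V/def2-TZVP//B3LYP-D3(BJ)/def2-SVP in the gas phase, came out 2.7 kcal/mol too large. In the calculation, the barrier in electronic energy above the separated molecules at ωB97M-V/def2-TZVP//B3LYP-D3(BJ)/def2-SVP in the gas phase of the substituted carbon at terminal nitrogen path lies 1.2 kcal/mol above that of the substituted carbon at substituted nitrogen path. For the fork as a whole, the substituted carbon at substituted nitrogen path is favoured over the substituted carbon at terminal nitrogen path, of the paths computed.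

Next come the transition states themselves, one path at a time. Terms for the rest of these notes: by bond order is meant the Wiberg bond order in the IAO basis, by charge the IAO charge, at B3LYP-D3(BJ)/def2-SVP. On the substituted carbon at substituted nitrogen path the reacting atoms form a ring of five atoms at the transition state. How long are the two new contacts there? N2-C8 at the transition state of the substituted carbon at substituted nitrogen path, 2.25 Å, is longer than N5-C1, 2.15 Å. And how far has each come? At the transition state of the substituted carbon at substituted nitrogen path, N5-C1 and N2-C8 are about equally far along.

The same two questions go to the other path. N2-C1 at the transition state of the substituted carbon at terminal nitrogen path, 2.20 Å, and N5-C8, 2.19 Å, are about the same. At the transition state of the substituted carbon at terminal nitrogen path, N2-C1 and N5-C8 are about equally far along. Where do the two saddle points sit along their paths? The transition state is early in both paths.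

Charges next, starting with the azide ends. The two paths are about the same in the charge on N2 and the charge on N5, all at the transition state. The alkyne carbons are the atoms worth writing down side by side. One path has C8 with a charge of -0.09 e at the transition state of the substituted carbon at substituted nitrogen path and C1 with a charge of -0.23 e. The other has C8 with a charge of -0.12 e at the transition state of the substituted carbon at terminal nitrogen path and C1 with a charge of -0.20 e.

Now the product side of the fork. The reaction energy in electronic energy between the separate, relaxed molecules of the two sides at ωB97M-V/def2-TZVP//B3LYP-D3(BJ)/def2-SVP in the gas phase on the substituted carbon at substituted nitrogen path, -73.7 kcal/mol, is higher than that on the substituted carbon at terminal nitrogen path, -75.8 kcal/mol. One entry remains for these notes, the barriers from the geometry calculations: the barrier in electronic energy above the separated molecules at B3LYP-D3(BJ)/def2-SVP in the gas phase on the substituted carbon at terminal nitrogen path, 16.2 kcal/mol, is higher than that on the substituted carbon at substituted nitrogen path, 14.1 kcal/mol.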